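Which bonds change in `C[C@@H:8]1[CH:2]=[C:3](c2ccccn2)[CH2:4][C:1]1=[O:9]>>C/[CH:8]=[CH:2]\[C:3](c1ccccn1)=[CH2:4].[C-:1]#[O+:9]`, and how high is the barrier of this step? The carbonyl carbon C1, double-bonded to O9, sits in a five-membered ring between two carbons: C8 bears a methyl group and one hydrogen and is a stereocentre, and C4 is a methylene carbon. C8 is bonded to C2, and C4 to C3. C2 and C3 share the ring's double bond; C2 bears one hydrogen, and C3 bears a pyridine ring, attached through the carbon next to that ring's nitrogen. As drawn, from left to right, this step is a cheletropic loss of carbon monoxide from a cyclic ketone to a diene. Both ring bonds to C1 break: C8-C1 and C4-C1. The ring opens, and C1 departs with O9 as carbon monoxide, in which C1-O9 is drawn triple, with a formal negative charge on C1 and a formal positive charge on O9. In the open-chain product, C8-C2 rises to a double bond, C3-C4 rises to a double bond, and C2-C3 drops to a single bond. C8 now carries its methyl group cis to C3 across the new double bond, and C4 is a methylene end. Electronic energies in the gas phase, barriers from the reactant at its lowest located minimum; both levels on geometries from B3LYP-D3(BJ)/def2-SVP. 57.2 kcal/mol at B3LYP-D3(BJ)/def2-SVP, 53.6 kcal/mol at B3LYP-D3(BJ)/def2-TZVP: this step's barrier moves by -3.6 kcal/mol between the two. The 386 steps of its class computed alike show -3.5 kcal/mol in the median for that change, eight of ten between -4.0 kcal/mol and -2.7 kcal/mol: this step lies inside that span. For a next step of this class computed alike, add the class's median to its barrier at B3LYP-D3(BJ)/def2-SVP and allow 0.8 kcal/mol either way for the barrier at B3LYP-D3(BJ)/def2-TZVP: eight of ten or more of the counted steps lay inside. With nothing added this step's barriers at B3LYP-D3(BJ)/def2-SVP and at B3LYP-D3(BJ)/def2-TZVP lie 3.6 kcal/mol apart; once the median is added the distance is 0.1 kcal/mol (the sum: 53.7 kcal/mol): within the allowance. This step is one of the 386 steps counted.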